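Start with what you can read off the drawing: `C/[CH:5]=[CH:7]/[CH:4]=[CH2:9].CN(C)C(=O)C[CH:6]=[O:2]>>CN(C)C(=O)C[C@@H:6]1[C@H:5](C)[CH:7]=[CH:4][CH2:9][O:2]1`. The diene `[CH2:9]=[CH:4]/[CH:7]=[CH:5]/C` has a methyl group on C5 and a bare methylene end at C9. The aldehyde `CN(C)C(=O)C[CH:6]=[O:2]` has its carbonyl at C6 and O2, and C6 carries a methylene that bears the dimethylcarbamoyl group. Swap that group for a 1,3-dioxolan-2-yl group and you have the second aldehyde, `[O:2]=[CH:6]CC1OCCO1`. Which bonds must change? C5-C6 and C9-O2 form and close a six-membered ring. C5-C7 and C4-C9 drop to single bonds, C7-C4 rises to a double bond, and C6-O2 drops to a single bond. And where does the swapped group sit? It stands on the methylene next to C6, one atom away from a reacting atom.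

What could you say from this alone? The forecaster reasoned that the aldehyde was the electron-poor partner. It reasoned that stronger polarization of the carbonyl should lower the barrier. The forecaster assumed that a group on that methylene would act by induction and through space. The dimethylcarbamoyl carbonyl was thought to pull harder on the methylene and to polarize the aldehyde more. The forecaster pictured a mildly attractive contact between that carbonyl and the diene, and it expected the ring oxygens of the other group to give some repulsion. The forecaster concluded that the dimethylcarbamoyl member would have the lower barrier, and it guessed a figure for the gap.

The level is ωB97M-V/def2-TZVP//B3LYP-D3(BJ)/def2-SVP in the gas phase, the energies are given in electronic energy and a barrier is counted from the separated molecules, unless something else is named. The blind forecast that the dimethylcarbamoyl member would have the lower barrier holds: the barrier in electronic energy above the separated molecules at ωB97M-V/def2-TZVP//B3LYP-D3(BJ)/def2-SVP in the gas phase for the 1,3-dioxolan-2-yl member, 25.6 kcal/mol, is higher than that for the dimethylcarbamoyl member, 23.5 kcal/mol. How wide is the gap? The barrier in electronic energy above the separated molecules at ωB97M-V/def2-TZVP//B3LYP-D3(BJ)/def2-SVP in the gas phase of the 1,3-dioxolan-2-yl member lies 2.1 kcal/mol above that of the dimethylcarbamoyl member. The blind forecast of 1.5 kcal/mol for the gap by which the dimethylcarbamoyl member would lie below the other, both barriers taken in electronic energy above the separated molecules at ωB97M-V/def2-TZVP//B3LYP-D3(BJ)/def2-SVP in the gas phase, came out 0.6 kcal/mol too small, which counts as a hit.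

Now open each transition state. Your questions concern C5-C6 and C9-O2, the two bonds that form, and the atoms at their ends. By bond order is meant the Wiberg bond order in the IAO basis, by charge the IAO charge, at B3LYP-D3(BJ)/def2-SVP. Ask how far the bonds have come, what charge their atoms carry and how evenly the pair moves. The two members are about the same in the mean share of their change in bond order that the two forming bonds have made, the charge on C5, the charge on C9, the charge on C6, the charge on O2 and the synchronicity, all at the transition state. Where on the path do you find these saddle points? The transition state is central in both members. And where does the step end? The reaction energy in electronic energy between the separate, relaxed molecules of the two sides at ωB97M-V/def2-TZVP//B3LYP-D3(BJ)/def2-SVP in the gas phase for the dimethylcarbamoyl member, -26.8 kcal/mol, and that for the 1,3-dioxolan-2-yl member, -26.8 kcal/mol, are about the same.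

One further comparison, from the geometry's own level, is for you to weigh: the barrier in electronic energy above the separated molecules at B3LYP-D3(BJ)/def2-SVP in the gas phase for the 1,3-dioxolan-2-yl member, 20.9 kcal/mol, is higher than that for the dimethylcarbamoyl member, 16.1 kcal/mol.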